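`C[O:5][C:6][O:8]C.COC[C:4](C(=O)OC)=[CH2:7]`

Two bonds have to be made in this step, C6-C7 and C6-C4, and you can read both off the labelled reaction: `C[O:5][C:6][O:8]C.COC[C:4](C(=O)OC)=[CH2:7]>>COC[C@@:4]1(C(=O)OC)[C@:6]([O:5]C)([O:8]C)[CH2:7]1`. As drawn, from left to right, this step is an addition of a singlet carbene to an alkene (cyclopropanation). Now take the partners one at a time. What is the left-hand molecule, `C[O:5][C:6][O:8]C`? It is the carbene, dimethoxycarbene, and its reacting atom is C6. Look at what C6 carries: O5 on one side and O8 on the other, and each of those oxygens bears a methyl group. Those two methoxy groups are all that C6 has as drawn; it carries no hydrogen and no carbon.

And the right-hand molecule, `[CH2:7]=[C:4](COC)C(=O)OC`? That is the alkene, and its double bond is C7-C4. Take the two ends in turn. C7 is a methylene end, with two hydrogens and nothing else beyond C4. C4 bears no hydrogen. It carries a methyl ester group, whose carbonyl carbon is bonded directly to C4, and a methoxymethyl group, whose oxygen stands one carbon away from C4. So the oxygens on the alkene sit on groups attached to C4, while the oxygens of the carbene sit directly on C6.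

What has to be broken? Go through the drawn bonds and you find that no pair of bonded atoms comes apart. C7-C4 drops to a single bond, and C7 and C4 stay bonded. C6-C7 forms, and C6-C4 forms.

What do you have on the right of the arrow? The product is `COC[C@@:4]1(C(=O)OC)[C@:6]([O:5]C)([O:8]C)[CH2:7]1`, and it holds a three-membered ring. Walk round that ring: C4 is bonded to C7, C7 is bonded to C6, and C6 is bonded to C4. C6 now has four neighbours, namely O5, O8, C4 and C7, and both of its methoxy groups remain on it. C4 has four neighbours as well: C7, C6, the carbonyl carbon of the ester group and the methylene carbon of the methoxymethyl group. C7 keeps its two hydrogens. Every group stands on the atom that bore it in the reactants.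

Counted from the complex of the two partners, the energies are electronic, at B3LYP-D3(BJ)/def2-SVP in the gas phase; how far a bond has come is measured by the share made of its change in Wiberg bond order from end to end of the path. The step has a barrier of 5.3 kcal/mol and a reaction energy of -33.8 kcal/mol. At the saddle point C6-C7 measures 2.10 Å (bond order 0.38) and C6-C4 measures 2.74 Å (bond order 0.17). On the mean the two forming bonds have come 29% of their way at the saddle point; the 40 steps of its class computed alike show a median of 34%, eight of ten between 24% and 38%: this step lies inside that span. Halved at the median of their reaction energies, -47.4 kcal/mol, these steps show a median of 36% at the saddle points of the more downhill half and of 32% in the other half: 4 points apart, the more downhill half the further along, but step by step the tie runs the other way (a correlation of +0.31 between reaction energy and progress): in this class the two halves do not part clearly; this step is of the less downhill half. Beside two other classes computed alike, from the most downhill on, each with its median reaction energy and the median of how far the bonds have come at its saddle points: this step's own class, 40 steps: -47.4 kcal/mol, 34%; 106 steps of the kind a Wolff rearrangement: -23.2 kcal/mol, 40%; 35 steps of the kind a [2+2] cycloreversion of a cyclobutanone to a ketene and an alkene: +22.7 kcal/mol, 52%. In this step's class the bonds have come within 10 points of the class's median in eight of ten or more of the steps: so much to allow for on a next step of the class. At the more reliable ωB97M-V/def2-TZVP the median reaction energy for the Wolff rearrangement would be about -33 kcal/mol in place of -23.2 kcal/mol.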